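On seeing the two structures, the forecaster thought of a linear three-atom unit closing onto a carbon-carbon double bond to make a five-membered ring. The reaction is `[N-:7]=[N+:8]=[O:3].COC(=O)[C:9](CO)=[CH2:4]>>COC(=O)[C@@:9]1(CO)[O:3][N:8]=[N:7][CH2:4]1`, and partner A is `[N-:7]=[N+:8]=[O:3]`, which bears O3, N7 and N8, and partner B is `[CH2:4]=[C:9](CO)C(=O)OC`, which bears C4 and C9. Two bonds form, N7-C4 and O3-C9. C4 is the methylene end of the alkene. C9 is the carbon that carries both the ester group and the hydroxymethyl group.

The forecaster reasoned that the three-atom unit would be a reluctant reagent, with a strongly stabilised pi system. It reasoned that the ester group would pull electron density out of the double bond, and that such an alkene would be a poor match for this unit. A high climb from the complex was therefore expected. The forecaster pictured N7 as the nucleophilic end, probably mistakenly, since in this unit that end is usually taken to be the oxygen, and on that premise it thought that N7 would reach readily for the unsubstituted C4. Oxygen was expected to have the harder task at the fully substituted C9. The forecaster concluded that the nitrogen-carbon contact would be short at the saddle point, while the oxygen-carbon contact would still be long. The forecaster judged that a poorly matched pair should put the saddle point near the middle of the path.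

Now to what comes out when the saddle point is located. The reacting atoms form a ring of five atoms there, and the vibrational analysis shows a single imaginary frequency of 477i cm-1. In that motion N7-C4 makes up 69% of the stretching of the two forming bonds in the imaginary mode. The geometry is the thing to look at next. At the carbon bearing the two substituents, the optimised structure has O3-C9 measuring 2.13 Å at the transition state. On that contact, the forecast of 2.45 Å for O3-C9 was 0.32 Å too long. At the methylene end the structure has N7-C4 measuring 1.93 Å. The forecast of 2.05 Å for N7-C4 was 0.12 Å too long, which counts as a hit.

How far have the bonds changed at this point? A word on the yardstick: the bond orders are of Wiberg's kind, in the IAO basis, at B3LYP-D3(BJ)/def2-SVP. By that count N7-C4 has made 49% of its change in bond order at the transition state, and O3-C9 has made 32% of its change in bond order. Across the pair, on average the two forming bonds stand at 40% of their change in bond order. The old double bond of partner B retains a C9-C4 bond order of 1.42. As for the course of the path, along the path the bonds change in one stage. Concerning where the saddle point lies, the blind forecast that the transition state would be central holds: the saddle point is central.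

What does the climb cost? For the energies, the level is B3LYP-D3(BJ)/def2-TZVP//B3LYP-D3(BJ)/def2-SVP in the gas phase and the energies are given in free energy (harmonic, 1 M), unless something else is named; a barrier is counted from the complex of the two partners. Splitting the electronic climb into parts tells where the cost sits: the 33.9 kcal/mol of electronic energy to distort partner A, the 9.0 kcal/mol of electronic energy to distort partner B and the electronic interaction energy of -20.5 kcal/mol between them add up to the barrier of 22.4 kcal/mol in electronic energy above the separated molecules at B3LYP-D3(BJ)/def2-SVP in the gas phase. The orbitals of the two partners give a further view: the gap from the HOMO of partner B to the LUMO of partner A at B3LYP-D3(BJ)/def2-SVP, 6.7 eV, is smaller than the gap from the HOMO of partner A to the LUMO of partner B at B3LYP-D3(BJ)/def2-SVP, 7.8 eV. The surroundings were also changed: going from the gas phase to the SMD (solvation model based on density) continuum model of acetonitrile at B3LYP-D3(BJ)/def2-SVP, in electronic energy, moves the barrier, counted from the separated molecules, by 0.8 kcal/mol, which counts as about the same. Other functionals were applied to the same geometries, among them one that yields a barrier of 36.8 kcal/mol in free energy (harmonic, 1 M) above the complex of the two partners at M06-2X/def2-TZVP//B3LYP-D3(BJ)/def2-SVP in the gas phase. Another yields a barrier of 33.5 kcal/mol in free energy (harmonic, 1 M) above the complex of the two partners at ωB97X-D/6-311+G(d,p)//B3LYP-D3(BJ)/def2-SVP in the gas phase. The ring itself is reached with a reaction energy in free energy (harmonic, 1 M) between the minima at the two ends of the path at B3LYP-D3(BJ)/def2-TZVP//B3LYP-D3(BJ)/def2-SVP in the gas phase that comes to 5.4 kcal/mol. At the reference level the calculation finds a barrier of 31.9 kcal/mol in free energy (harmonic, 1 M) above the complex of the two partners at B3LYP-D3(BJ)/def2-TZVP//B3LYP-D3(BJ)/def2-SVP in the gas phase. Against that figure, the blind forecast of 31.0 kcal/mol for the barrier in free energy (harmonic, 1 M) above the complex of the two partners at B3LYP-D3(BJ)/def2-TZVP//B3LYP-D3(BJ)/def2-SVP in the gas phase was 0.9 kcal/mol too low, which counts as a hit. For steps of this kind the more reliable ωB97M-V/def2-TZVP puts the reaction energy about 9 kcal/mol lower than B3LYP-D3(BJ)/def2-TZVP does, which would make it about -4 kcal/mol in free energy for this step. Whether the step is uphill or downhill therefore depends on the level. For steps of this kind ωB97M-V/def2-TZVP puts the barrier above the complex of the two partners about 3 kcal/mol lower than M06-2X/def2-TZVP does.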